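Exam question: trace the step `Fc1ccccc1[C:1](=[S:5])[O:2][c:7]1ccccc1>>Fc1ccccc1[C:1]([S:5][c:7]1ccccc1)=[O:2]` from the drawn structures to its transition state and to the energy of both.

C7-S5 has to form and C7-O2 has to break. C7 is the ring carbon of a phenyl group, which O2 carries on the left and S5 carries on the right. Both O2 and S5 are bonded to C1, and C1 also bears a benzene ring with fluorine on the position next to the point of attachment. In the drawing, C1-S5 drops to a single bond and O2-C1 rises to a double bond. The step drawn here, read from left to right, is a 1,3 shift of an aryl group from oxygen to sulfur in O-aryl thiono compounds.

How long are the two reacting bonds at the saddle point? The optimised structure has lengths of 2.29 Å for C7-S5 and 1.85 Å for C7-O2 at the transition state. The path begins with C7-O2 measuring 1.39 Å at the reactant end of the path and ends with C7-S5 measuring 1.79 Å at the product end of the path.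

How far has each bond come? By bond order is meant the Wiberg bond order in the IAO basis, by charge the IAO charge, at B3LYP-D3(BJ)/def2-SVP. C7-S5 has made 53% of its change in bond order at the transition state, and C7-O2 has made 54% of its change in bond order. C7-O2 and C7-S5 are about equally far along at the transition state, with a synchronicity of 0.99 at the transition state.

What has happened at C1 by then? The saddle point carries an O2-C1 bond order of 1.43 at the transition state and a C1-S5 bond order of 1.37.

How is charge shared between the two heteroatoms on the way there? O2 shows a charge of -0.29 e on O2 at the reactant end of the path and a charge of -0.37 e on O2 at the transition state. S5 shows a charge of -0.11 e on S5 at the reactant end of the path and a charge of -0.01 e on S5 at the transition state.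

Where between reactant and product does the saddle point lie? This is a central transition state, and the path runs in one stage.

Now the energy. What follows is free energy (harmonic, 1 atm) at B3LYP-D3(BJ)/def2-TZVP on geometries from B3LYP-D3(BJ)/def2-SVP in the gas phase, with each barrier counted from the reactant at its lowest located minimum, wherever nothing else is named. The climb to the saddle point comes out as a 38.3 kcal/mol barrier in free energy (harmonic, 1 atm) above the reactant at its lowest located minimum at B3LYP-D3(BJ)/def2-TZVP//B3LYP-D3(BJ)/def2-SVP in the gas phase. The step closes with a -13.1 kcal/mol reaction energy in free energy (harmonic, 1 atm) between the reactant and the product, each at its lowest located minimum at B3LYP-D3(BJ)/def2-TZVP//B3LYP-D3(BJ)/def2-SVP in the gas phase.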